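Before any number, what do the drawings say about the groups around the reacting atoms? The methyl member is drawn as `CC[N+:8](=[CH2:5])[O-:9].C/[CH:2]=[CH:7]/C>>CC[N:8]1[CH2:5][C@@H:2](C)[C@H:7](C)[O:9]1`, the nitro member as `CC[N+:8](=[CH2:5])[O-:9].C/[CH:7]=[CH:2]/[N+](=O)[O-]>>CC[N:8]1[CH2:5][C@H:2]([N+](=O)[O-])[C@@H:7](C)[O:9]1`. In both, `[CH2:5]=[N+:8]([O-:9])CC` is the dipole: C5 is its methylene end, O9 its oxygen, and N8 carries an ethyl group. Two bonds must form, C5-C2 and O9-C7, and a ring of five atoms closes. C5-N8, drawn double, drops to a single bond, and C2-C7 drops to a single bond as well. C7 bears a methyl group in both members. C2 is the position that varies: a methyl group in one member, a nitro group in the other. The change sits directly on an atom that gains a bond.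

What should a nitro group on C2 do? The forecaster reasoned that the dipole would bring a high-lying filled orbital. It expected the empty orbital of the plain alkene to lie high and to interact weakly with that filled orbital. The nitro group was expected to lower the empty orbital and to polarise the alkene. The forecaster mistook C2 for the electrophilic end, which in this nitroalkene is the far carbon, C7, and so argued that C2 would suit the bond to C5. The forecaster concluded that the nitro member should have the lower barrier, and it guessed the size of the gap from strongly activating groups set beside plain alkyl.

Here the level is ωB97M-V/def2-TZVP//B3LYP-D3(BJ)/def2-SVP in the gas phase, energies are told in electronic energy and a barrier is measured from the separated molecules, save where something else is named. On the direction of the effect, the blind forecast that the nitro member would have the lower barrier holds: the barrier in electronic energy above the separated molecules at ωB97M-V/def2-TZVP//B3LYP-D3(BJ)/def2-SVP in the gas phase for the nitro member, 4.1 kcal/mol, is lower than that for the methyl member, 13.8 kcal/mol. In the calculation, the barrier in electronic energy above the separated molecules at ωB97M-V/def2-TZVP//B3LYP-D3(BJ)/def2-SVP in the gas phase of the nitro member lies 9.7 kcal/mol below that of the methyl member. The blind forecast of 7.0 kcal/mol for the gap by which the nitro member would lie below the other, both barriers taken in electronic energy above the separated molecules at ωB97M-V/def2-TZVP//B3LYP-D3(BJ)/def2-SVP in the gas phase, came out 2.7 kcal/mol too small.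

How far does the effect hang on the level? The barrier in electronic energy above the separated molecules at B3LYP-D3(BJ)/def2-SVP in the gas phase for the methyl member, 8.3 kcal/mol, is higher than that for the nitro member, -1.1 kcal/mol.

What does each transition state look like, bond by bond? The bond orders are of Wiberg's kind, in the IAO basis, at B3LYP-D3(BJ)/def2-SVP. Where on the path do the two stand? The transition state is early in both members. The changed group stands on C2. The next bond to ask about is C5-C2. How far has it come? The share of its change in bond order that C5-C2 has made at the transition state of the methyl member, 42%, is larger than that at the transition state of the nitro member, 34%. And the other forming bond, O9-C7, at the carbon that bears a methyl group in both members? The share of its change in bond order that O9-C7 has made at the transition state of the nitro member, 45%, is larger than that at the transition state of the methyl member, 34%. What of the two bonds as a pair? The two members are about the same in the mean share of their change in bond order that the two forming bonds have made and the synchronicity, all at the transition state.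

Where does each step end? The reaction energy in electronic energy between the separate, relaxed molecules of the two sides at ωB97M-V/def2-TZVP//B3LYP-D3(BJ)/def2-SVP in the gas phase for the methyl member, -35.7 kcal/mol, and that for the nitro member, -35.9 kcal/mol, are about the same.

Does the share of O9-C7 go along with the barrier here?

In this pair the lower barrier in electronic energy above the separated molecules at ωB97M-V/def2-TZVP//B3LYP-D3(BJ)/def2-SVP in the gas phase goes with the larger share of its change in bond order that O9-C7 has made at the transition state.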